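In `CC(=O)c1ccc([Se@:8]([CH2:9][CH3:3])=[O:5])cc1>>[CH2:3]=[CH2:9].CC(=O)c1ccc([Se:8][OH:5])cc1`, what becomes of H3-O5, H3-C3 and C9-Se8?

The step drawn here, read from left to right, is a selenoxide syn elimination.

Take the left side first. It holds one molecule, an aryl ethyl selenoxide. Se8 carries three groups as drawn: O5 on a double bond, a two-carbon chain attached through C9, and a benzene ring with an acetyl group in the para position. Se8 is also drawn with a defined configuration. C9 is a methylene carbon bonded to Se8 and C3. C3 is the methyl end of the chain, and H3 is one of its three hydrogens.

The right side holds two molecules. One is ethene, built on C3 and C9. The other is an aryl selenenic acid, in which Se8 has two neighbours, the ring carbon and O5, and O5 bears the former H3.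

H3 passes from C3 to O5: H3-C3 breaks and H3-O5 forms. C9-Se8 breaks as well, which frees the chain from selenium. C3-C9 rises to a double bond. The selenium-oxygen bond is drawn double on the left and single on the right.

Each reaction energy is taken between the separate, relaxed molecules of the two sides; one set of geometries, optimised at B3LYP-D3(BJ)/def2-SVP, serves both levels; all energies are electronic energies in the gas phase.

This step's reaction energy is -1.2 kcal/mol at B3LYP/def2-SVP and 5.0 kcal/mol at B3LYP-D3(BJ)/def2-SVP, a shift of +6.2 kcal/mol; so the reaction energy changes sign with the level.

For this class (99 counted steps), the same change of level shifts the reaction energy by +8.2 kcal/mol in the median, by +6.4 kcal/mol to +11.7 kcal/mol in eight of ten; among those counted, this step lies under that span.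

Given a further step of the class, the estimate of the reaction energy at B3LYP-D3(BJ)/def2-SVP is the value at B3LYP/def2-SVP plus 8.2 kcal/mol, allowing 3.5 kcal/mol (how far that span reaches from its median); such a margin covers the move from one level to the other and says nothing of the error left at the second.

Applied to this step, the rule turns -1.2 kcal/mol into 7.0 kcal/mol (plus 8.2 kcal/mol), where B3LYP-D3(BJ)/def2-SVP gives 5.0 kcal/mol, a gap of 2.0 kcal/mol, inside the margin; since the margin is the span's longer side, a step beyond the end nearer the median can still lie inside it.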